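Let us put both partners on the board and read them as drawn. The first is `C=[C:3]=[C:9]=O`: a chain of cumulated double bonds with a methylene end, then C3, then C9, which carries the terminal oxygen. The second is `N#[C:1][CH:8]=O`: C1 is the carbon of the cyano group, and it is joined directly to C8, the carbon of the formyl group. The product is `C=[C:3]([C:9](=O)[C:1]#N)[CH:8]=O`. There C3 keeps its methylene group and carries the formyl carbon C8 on one side and C9 on the other, and C9, still a carbonyl carbon, now holds the cyano carbon C1.

What has to happen to the bonds, then? C3-C8 forms. C9-C1 forms. C8-C1 breaks. C9-C3 drops to a single bond. The whole reaction is `C=[C:3]=[C:9]=O.N#[C:1][CH:8]=O>>C=[C:3]([C:9](=O)[C:1]#N)[CH:8]=O`, and the four reacting atoms C3, C9, C1 and C8 form a ring of four atoms at the transition state.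

That leaves us with questions. Do the two new bonds close together with the loss of the old one, or one after the other? Where on the path does the transition state lie? How high is it?

Before any numbers go on the board, two conventions. For the bonds, bond orders are Wiberg bond orders in the IAO basis and charges are IAO charges. For the energies, barriers are counted from the complex of the two partners; unless something else is named they are given in electronic energy, in the gas phase, at B3LYP-D3(BJ)/def2-SVP.

We start near the reactant end and look at the two contacts between the partners, and at the link that holds the cyano carbon to the formyl carbon: at 26% of the stretch of the path in which the bonds change the electronic energy at B3LYP-D3(BJ)/def2-SVP in the gas phase is 12.9 kcal/mol above the complex of the two partners, with C9-C1 at 2.74 Å (bond order 0.01), C3-C8 at 1.75 Å (0.59), C8-C1 at 1.53 Å (0.93).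

The next thing to look at is the top of the profile. On its position, the transition state comes at 53% of the stretch of the path in which the bonds change. In the optimised saddle point, at the transition state, C3-C8 is further along than C8-C1, and at the transition state, C8-C1 is further along than C9-C1.

How high is that point? The computed profile has a barrier in electronic energy above the complex of the two partners at B3LYP-D3(BJ)/def2-SVP in the gas phase that comes to 27.8 kcal/mol. A single-point energy on the same geometry leaves us with a barrier in electronic energy above the complex of the two partners at ωB97M-V/def2-TZVP//B3LYP-D3(BJ)/def2-SVP in the gas phase that comes to 25.3 kcal/mol.

Now the question of sequence. For the two new bonds, along the path C3-C8 changes before C9-C1. For the bond between the cyano carbon and the formyl carbon, along the path C8-C1 lags behind C3-C8, and along the path C8-C1 changes before C9-C1. Is there a pause anywhere on the way? As the calculation has it, along the path the bonds change in one stage.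

What remains is the product end, where we look at the cyano carbon and its distance to each of its two neighbours, old and new: at 98% of the stretch of the path in which the bonds change the electronic energy at B3LYP-D3(BJ)/def2-SVP in the gas phase is 21.6 kcal/mol below the complex of the two partners, with C9-C1 at 1.60 Å (bond order 0.90), C3-C8 at 1.51 Å (0.97), C8-C1 at 2.44 Å (0.03).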